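The forecaster saw the two drawn structures, `[H]/N=[CH:7]/[NH:5][C:2](N)=[O:8]` and `[H]/N=[CH:7]/[O:8]/[C:2](N)=[N:5]/[H]`, the bonds that change, and the method to be used. It saw no energy, no length and no bond order from the calculation.

What do the structures alone say? C7 carries an imine nitrogen and a hydrogen, and in the reactant it is bonded to N5. N5 is bonded to C2, and C2 bears an amino group and the doubly bonded O8. In the product C7 sits on O8. C7-O8 forms and N5-C7 breaks. As drawn, C2-O8 drops to a single bond and N5-C2 rises to a double bond. The reacting atoms C7, N5, C2 and O8 form a ring of four atoms at the transition state.

How high did the barrier look from there? The forecaster reasoned that the lone pair on N5 is shared with the carbonyl group at C2, and mistook this for a reason that N5 should leave C7 reluctantly and O8 should attack it only weakly, though such sharing makes N5 a better leaving group and O8 more nucleophilic. It reasoned that the product gives up this sharing and should lie above the reactant in energy. The forecaster thought that a small cyclic transition state would force the migrating carbon into bent partial bonds to nitrogen and oxygen. With no proton relay and no base at hand, it expected a slow isomerisation. The forecaster thought that the amino group on C2 and the imine nitrogen on C7 could ease the shift, but that the barrier would stay high.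

Where did the saddle point seem to lie? The forecaster argued that a product above the reactant should pull the transition state toward the product side. It expected the new bond to oxygen to be more advanced than in a symmetric picture, and it expected the old bond to nitrogen to be stretched considerably.

Now the geometry of the optimised saddle point, which has a single imaginary frequency of 653i cm-1. The new bond appears with C7-O8 measuring 1.72 Å at the transition state, set against C7-O8 measuring 1.37 Å at the product end of the path. The blind forecast of 1.85 Å for C7-O8 at the transition state was 0.13 Å too long, which counts as a hit.

The bond being given up starts with N5-C7 measuring 1.38 Å at the reactant end of the path, and the saddle point has N5-C7 measuring 1.83 Å at the transition state. For this distance, the forecast of 1.95 Å for N5-C7 was 0.12 Å too long, which counts as a hit.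

How far have the two bonds come? A word on terms: by bond order is meant the Wiberg bond order in the IAO basis, by charge the IAO charge, at B3LYP-D3(BJ)/def2-SVP. The saddle point shows a C7-O8 bond order of 0.52 at the transition state and an N5-C7 bond order of 0.50. Counted as progress, on average the two forming and breaking bonds stand at 54% of their change in bond order. On the place of the saddle point along the path, the blind forecast that the transition state would be late does not hold: the transition state is central.

What remains is the height. The convention: barriers are counted from the minimum at the reactant end of the path; unless something else is named they are given in electronic energy, in the gas phase, at ωB97M-V/def2-TZVP//B3LYP-D3(BJ)/def2-SVP. Between the two ends the calculation finds a reaction energy of 23.7 kcal/mol in electronic energy between the minima at the two ends of the path at ωB97M-V/def2-TZVP//B3LYP-D3(BJ)/def2-SVP in the gas phase. Two of the three methods return a 63.2 kcal/mol barrier in electronic energy above the minimum at the reactant end of the path at B3LYP-D3(BJ)/def2-SVP in the gas phase and a 62.2 kcal/mol barrier in electronic energy above the minimum at the reactant end of the path at M06-2X/def2-TZVP//B3LYP-D3(BJ)/def2-SVP in the gas phase. The third yields a 60.6 kcal/mol barrier in electronic energy above the minimum at the reactant end of the path at ωB97M-V/def2-TZVP//B3LYP-D3(BJ)/def2-SVP in the gas phase. The blind forecast of 48.0 kcal/mol for the barrier in electronic energy above the minimum at the reactant end of the path at ωB97M-V/def2-TZVP//B3LYP-D3(BJ)/def2-SVP in the gas phase was 12.6 kcal/mol too low.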